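I read the groups off the drawing first: `COC(OC)/[CH:5]=[CH:8]\[O:3][CH2:2][C:7]#[CH:1]>>COC(OC)[C@@H:5]([CH:1]=[C:7]=[CH2:2])[CH:8]=[O:3]`. C5 carries the carbon with two methoxy groups and is double-bonded to C8. C8 carries O3. O3 is tied to the methylene carbon C2, and C2 to the alkyne carbon C7. C1 is the terminal alkyne carbon.

Now the changes. C5-C1 forms and O3-C2 breaks. C8-O3 rises to a double bond. C5-C8 drops to a single bond. C2-C7 rises to a double bond. C7-C1 goes from triple to double, so C1, C7 and C2 end up as an allene. As drawn, from left to right, this step is a propargyl Claisen-type [3,3]-sigmatropic rearrangement to an allene. At the transition state the reacting atoms form a ring of six atoms: C5, C8, O3, C2, C7 and C1.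

How high is the barrier? The forecaster reasoned that the linear alkyne would have to bend to reach that ring. It thought that bending would cost more than twisting an alkene. The forecaster assumed that the saturated acetal group on C5 would have a small effect on the barrier.

And the reaction energy? The forecaster reasoned that swapping a carbon-oxygen single bond and a carbon-carbon double bond for a carbon-oxygen double bond and a carbon-carbon single bond would be strongly favorable. It expected the change to a less stable allene to temper that. The step should still run downhill.

I commit to a convention now: what follows is electronic energy at ωB97M-V/def2-TZVP on geometries from B3LYP-D3(BJ)/def2-SVP in the gas phase wherever nothing else is named, with each barrier counted from the reactant at its lowest located minimum. The calculation finds a barrier in electronic energy above the reactant at its lowest located minimum at ωB97M-V/def2-TZVP//B3LYP-D3(BJ)/def2-SVP in the gas phase that comes to 30.5 kcal/mol. The blind forecast of 32.0 kcal/mol for the barrier in electronic energy above the reactant at its lowest located minimum at ωB97M-V/def2-TZVP//B3LYP-D3(BJ)/def2-SVP in the gas phase came out 1.5 kcal/mol too high, which counts as a hit.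

I go through the kinds of energy in turn. Zero-point energy is my first stop, with a barrier in electronic energy with zero-point energy above the reactant at its lowest located minimum at ωB97M-V/def2-TZVP//B3LYP-D3(BJ)/def2-SVP in the gas phase that comes to 29.0 kcal/mol. Enthalpy comes next, with a barrier in enthalpy above the reactant at its lowest located minimum at ωB97M-V/def2-TZVP//B3LYP-D3(BJ)/def2-SVP in the gas phase that comes to 28.6 kcal/mol. For free energy I get a barrier in free energy (harmonic, 1 atm) above the reactant at its lowest located minimum at ωB97M-V/def2-TZVP//B3LYP-D3(BJ)/def2-SVP in the gas phase that comes to 31.1 kcal/mol.

Low modes are the next question. The treatment after Grimme gives each vibration an entropy between that of a harmonic oscillator and that of a free rotor, the softer the vibration the closer to the rotor, while zero-point energy and enthalpy stay harmonic. With it I get a barrier in free energy (low modes after Grimme, 1 atm) above the reactant at its lowest located minimum at ωB97M-V/def2-TZVP//B3LYP-D3(BJ)/def2-SVP in the gas phase that comes to 30.0 kcal/mol.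

Then the standard state. The harmonic treatment gives a barrier in free energy (harmonic, 1 M) above the reactant at its lowest located minimum at ωB97M-V/def2-TZVP//B3LYP-D3(BJ)/def2-SVP in the gas phase that comes to 31.1 kcal/mol. The treatment after Grimme gives a barrier in free energy (low modes after Grimme, 1 M) above the reactant at its lowest located minimum at ωB97M-V/def2-TZVP//B3LYP-D3(BJ)/def2-SVP in the gas phase that comes to 30.0 kcal/mol.

Where does the count begin? So far my zero has been the reactant at its lowest located minimum. The end of the path is a starting point of its own. From there I read a barrier in electronic energy above the minimum at the reactant end of the path at ωB97M-V/def2-TZVP//B3LYP-D3(BJ)/def2-SVP in the gas phase that comes to 30.5 kcal/mol.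

Where does the step lead? The step has a reaction energy of -23.2 kcal/mol in electronic energy between the separate, relaxed molecules of the two sides at ωB97M-V/def2-TZVP//B3LYP-D3(BJ)/def2-SVP in the gas phase. The blind forecast of -16.0 kcal/mol for the reaction energy in electronic energy between the separate, relaxed molecules of the two sides at ωB97M-V/def2-TZVP//B3LYP-D3(BJ)/def2-SVP in the gas phase came out 7.2 kcal/mol too high. The path shows a reaction energy of -22.2 kcal/mol in electronic energy between the minima at the two ends of the path at ωB97M-V/def2-TZVP//B3LYP-D3(BJ)/def2-SVP in the gas phase. I also note a reaction energy of -24.5 kcal/mol in electronic energy between the minima at the two ends of the path at B3LYP-D3(BJ)/def2-SVP in the gas phase.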